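`C1CC[CH2:7][C:4](C2CC2)([N+:2](=[O:3])[O-:8])C1>>[O:3]=[N:2][OH:8].C1CC[CH:7]=[C:4](C2CC2)C1`

`CC(=O)OC[C:4]1([N+:2](=[O:3])[O-:8])CCCC[CH2:7]1>>CC(=O)OC[C:4]1=[CH:7]CCCC1.[N:2](=[O:3])[OH:8]`

The two reactions drawn here belong to one class: read from left to right, each is a five-centre loss of nitrous acid from a nitroalkane.

What stays the same in both reactions is the skeleton and the bonds that change. Each starting material is built on a six-membered carbon ring. One ring carbon, C4, carries no hydrogen and holds the nitro group through N2, whose two oxygens are O3 and O8. The ring carbon next door, C7, is an ordinary ring methylene, and H7 is one of its two hydrogens. In the cyclopropyl member and the acetoxymethyl member alike, H7-C7 breaks, H7-O8 forms and C4-N2 breaks, all in the same step, and C7-C4 rises to a double bond. The one group that is changed stands directly on C4, a reacting atom that gives up its bond to N2. In the cyclopropyl member it is a cyclopropyl group, joined to C4 through one of its ring carbons. In the acetoxymethyl member it is an acetoxymethyl group, a methylene joined to C4 and to the oxygen of an acetate ester. The nitro group leaves as nitrous acid, with the former H7 on O8. The ring ends up as a cyclohexene with its double bond between C4 and C7, and the changed group remains on C4.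

A barrier means, for both members, the height above the reactant at its lowest located minimum; the kind of energy and the level stay the same throughout: electronic energy, at B3LYP-D3(BJ)/def2-SVP; no lower barrier is named where the two lie within 1.0 kcal/mol; both media use one set of geometries, optimised in the gas phase.

In the gas phase one finds a barrier of 42.6 kcal/mol for the cyclopropyl member and of 44.7 kcal/mol for the acetoxymethyl member, a gap of 2.1 kcal/mol with the cyclopropyl member as the lower.

In a conductor-like polarizable continuum model of toluene the barrier is 41.6 kcal/mol for the cyclopropyl member and 44.7 kcal/mol for the acetoxymethyl member; between the two lies a gap of 3.1 kcal/mol, the cyclopropyl member being the lower.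

From the gas phase to the conductor-like model of toluene the cyclopropyl member's barrier moves by -1.0 kcal/mol and the acetoxymethyl member's by 0.0 kcal/mol; the gap, the acetoxymethyl member's barrier less the cyclopropyl member's, goes from +2.1 kcal/mol to +3.1 kcal/mol: a move of 1.0 kcal/mol.

Across 88 counted pairs of 93 reactions in this class, 0.2 kcal/mol is the median size of a barrier's move and 0.2 kcal/mol that of a gap's; eight of ten gaps move by 0.5 kcal/mol or less; the order that is called in the gas phase, in 46 pairs, stands in the conductor-like model of toluene in 43, is turned round in none and is too close to call in 3; the class's count takes in this pair too.

With a further pair of the class in view, carry the gap over from the gas phase to the conductor-like model of toluene unchanged and allow 0.5 kcal/mol, which covers eight cases of ten; a barrier's own median move, 0.2 kcal/mol, does not exceed a gap's 0.2 kcal/mol; the 0.5 kcal/mol comes from the spread of the gaps' moves and says nothing of the error of the continuum model.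

Here the gap moves by 1.0 kcal/mol, which is beyond the allowance of 0.5 kcal/mol; the order of the two holds, with the cyclopropyl member the lower in the gas phase as in the conductor-like model of toluene.

How often such an estimate holds was counted on some computed cases of the class; for further cases it may hold less often.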